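Which bonds change in this step, and what are the two molecules that come out of it?

Let us begin with the drawing, `CN(C)[CH2:7][CH2:2][Se@@:8](C)=[O:9]>>CN(C)[CH:7]=[CH2:2].C[Se:8][OH:9]`: C7 carries a dimethylamino group and H7, its neighbour C2 carries Se8, and Se8 carries a methyl group and O9. As drawn, from left to right, this step is a selenoxide syn elimination.

On the left stands one molecule, a tertiary amine with a two-carbon chain that ends in the selenoxide group. On the right stand two molecules. One is an enamine: C7 bears the dimethylamino group and one hydrogen, and C2 is a methylene end. The other holds Se8 between its methyl group and O9, and O9 bears the former H7. H7 passes from C7 to O9, and H7-O9 is the new bond on the product side. H7-C7 is gone, and so is C2-Se8. C7-C2 rises to a double bond. The selenium-oxygen bond, drawn double on the left, is drawn single on the right.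

By reaction energy is meant the difference between the separate, relaxed molecules of the two sides; one set of geometries, optimised at B3LYP-D3(BJ)/def2-SVP, serves both levels; all energies are electronic energies in the gas phase. From B3LYP/def2-SVP to B3LYP-D3(BJ)/def2-SVP this step's reaction energy goes from -10.3 kcal/mol to -3.3 kcal/mol; that is a shift of +7.0 kcal/mol. Over 99 counted steps of this class, the same change of level shifts the reaction energy by +8.2 kcal/mol in the median, by +6.4 kcal/mol to +11.7 kcal/mol in eight of ten; among those counted, this step lies inside that span. On a further step of the class, its reaction energy at B3LYP/def2-SVP plus 8.2 kcal/mol stands for the one at B3LYP-D3(BJ)/def2-SVP; 3.5 kcal/mol is the margin, as far as that span reaches from the median; it is the shift's spread that the margin measures: how near either level comes to the true value is another matter. Worked on this step, -10.3 kcal/mol plus 8.2 kcal/mol makes -2.1 kcal/mol; at B3LYP-D3(BJ)/def2-SVP the calculation gives -3.3 kcal/mol, a gap of 1.2 kcal/mol, inside the margin.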